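How high is the barrier for this ring closure, and can one saddle point really carry several numbers?

Let us begin with the drawing: `CNC(=O)[C:4](/[CH:5]=[CH:3]/COC[CH:6]=[CH2:1])=[CH2:7]>>CNC(=O)[C:4]1=[CH:5][C@@H:3]2COC[C@@H:6]2[CH2:1][CH2:7]1`. On the left, C4 carries the amide group and a double bond to the terminal methylene C7. Next to C4 stands C5, doubly bonded to C3. C3 carries a methylene that leads through the ether oxygen and a second methylene to C6. C6 is the inner carbon of a terminal alkene, with C1 as its outer carbon.

Two new bonds are needed: C3-C6 forms and C7-C1 forms. C5-C4 rises to a double bond. C3-C5 drops to a single bond, C4-C7 drops to a single bond and C6-C1 drops to a single bond. The drawn product has a five-membered ring holding the oxygen, fused to a six-membered carbocycle. As drawn, from left to right, this step is an intramolecular Diels-Alder reaction. The saddle point in question has a cis ring fusion at C3-C6.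

What should such a step cost? The forecaster reasoned that electronic matching would be poor, since it saw an unactivated terminal alkene and a mildly withdrawing amide on an inner diene carbon. It also reasoned that the intramolecular arrangement would compensate for this. The barrier was expected to sit a little below that of a comparable intermolecular case. The forecaster reasoned that turning two pi bonds into two sigma bonds would be strongly exothermic. It expected the amide to stay conjugated with the new ring alkene, and it thought the fused five-membered ring would cost only a small amount.

Now to the energies. Unless something else is named, an energy here is an electronic energy at ωB97M-V/def2-TZVP on geometries from B3LYP-D3(BJ)/def2-SVP in the gas phase and a barrier is counted from the reactant at its lowest located minimum. For the cis saddle point, the calculation yields a barrier that comes to 21.4 kcal/mol above the reactant at its lowest located minimum, in electronic energy at ωB97M-V/def2-TZVP//B3LYP-D3(BJ)/def2-SVP in the gas phase. The blind forecast of 27.0 kcal/mol for the barrier in electronic energy above the reactant at its lowest located minimum at ωB97M-V/def2-TZVP//B3LYP-D3(BJ)/def2-SVP in the gas phase came out 5.6 kcal/mol too high.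

Your second question comes down here to the level of theory. One set of structures, the saddle point and the minima on both sides as optimised at B3LYP-D3(BJ)/def2-SVP, gives a barrier in electronic energy above the reactant at its lowest located minimum in the gas phase of 17.1 kcal/mol at B3LYP-D3(BJ)/def2-SVP, 16.5 kcal/mol at B3LYP-D3(BJ)/6-31G(d), 18.6 kcal/mol at B3LYP-D3(BJ)/def2-TZVP, 21.5 kcal/mol at ωB97X-D/6-311+G(d,p) and 21.4 kcal/mol at ωB97M-V/def2-TZVP. Take the level that produced the geometries as the reference. Going from B3LYP-D3(BJ)/def2-SVP to B3LYP-D3(BJ)/6-31G(d)//B3LYP-D3(BJ)/def2-SVP, in electronic energy in the gas phase, moves the barrier, counted from the reactant at its lowest located minimum, by 0.6 kcal/mol: the two values count as about the same. Next, going from B3LYP-D3(BJ)/def2-SVP to B3LYP-D3(BJ)/def2-TZVP//B3LYP-D3(BJ)/def2-SVP, in electronic energy in the gas phase, raises the barrier, counted from the reactant at its lowest located minimum, by 1.5 kcal/mol. Then, going from B3LYP-D3(BJ)/def2-SVP to ωB97X-D/6-311+G(d,p)//B3LYP-D3(BJ)/def2-SVP, in electronic energy in the gas phase, raises the barrier, counted from the reactant at its lowest located minimum, by 4.4 kcal/mol.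

Where does the step lead? It ends at the product, `CNC(=O)C1=C[C@@H]2COC[C@@H]2CC1`. The step has a -42.3 kcal/mol reaction energy between the minima at the two ends of the path, in electronic energy at B3LYP-D3(BJ)/def2-SVP in the gas phase. It also has a -44.5 kcal/mol reaction energy between the minima at the two ends of the path, in electronic energy at ωB97M-V/def2-TZVP//B3LYP-D3(BJ)/def2-SVP in the gas phase. The step shows a -43.1 kcal/mol reaction energy between the reactant and the product, each at its lowest located minimum, in electronic energy at ωB97M-V/def2-TZVP//B3LYP-D3(BJ)/def2-SVP in the gas phase. The blind forecast of -38.0 kcal/mol for the reaction energy in electronic energy between the reactant and the product, each at its lowest located minimum at ωB97M-V/def2-TZVP//B3LYP-D3(BJ)/def2-SVP in the gas phase came out 5.1 kcal/mol too high.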